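The forecaster thought first of the ring on the left of `O=c1o[cH:9][cH:5][cH:7][cH:2]1.CC(C)[C:4](C)=[CH2:6]>>CC(C)[C@:4]1(C)[C@H:2]2C(=O)O[C@H:9]([CH:5]=[CH:7]2)[CH2:6]1` as a four-carbon diene facing a two-carbon alkene. As drawn, from left to right, this step is a Diels-Alder reaction of a 2-pyrone with an alkene. Partner A is `O=c1[cH:2][cH:7][cH:5][cH:9]o1`, which bears C2, C5, C7 and C9, and partner B is `[CH2:6]=[C:4](C)C(C)C`, which bears C4 and C6.

In the drawing, C9 carries the ring oxygen and C2 stands next to the carbonyl carbon. C4 bears a methyl and an isopropyl group, and C6 is a terminal methylene. The new bonds are C2-C4 and C9-C6.

The forecaster reasoned that C6 was the open and more nucleophilic end of the alkene. It reasoned, mistakenly, that C9 was the electron-rich end of the diene; in this pyrone C9 is the electron-poor end. From these two points it expected the C9-C6 contact to be the shorter one at the transition state. The forecaster expected C2-C4 to stay long because C4 was quaternary and C2 lay beside the electron-poor carbonyl. It thought that C9-C6 would be largely formed while C2-C4 would only be beginning. The forecaster concluded that the transition state would be central.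

The height of the climb was a separate question for the forecaster. It reasoned that the alkene carried no activating group. It also reasoned that the ring would give up part of its delocalization and that the groups on C4 would obstruct the approach to C2. It expected the free energy to count in full the entropy lost when two molecules came together. The forecaster reasoned from these costs to a figure for the barrier.

The optimised saddle point of the calculation has C9-C6 at 2.00 Å at the transition state. The forecast of 2.10 Å for C9-C6 is 0.10 Å longer than the calculated value and counts as a hit. At the other contact, the same structure has C2-C4 at 2.55 Å. The forecast of 2.55 Å for C2-C4 is exactly the calculated value and counts as a hit. The path closes with C9-C6 at 1.54 Å at the product end of the path and C2-C4 at 1.58 Å.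

How far have the bonds come at the saddle point? Bond orders are Wiberg bond orders in the IAO basis and charges are IAO charges, at B3LYP-D3(BJ)/def2-SVP. The structure shows C9-C6 with a bond order of 0.50 at the transition state and C2-C4 with a bond order of 0.26. Around the ring of partner A stand C7-C5 with a bond order of 1.48, C2-C7 with a bond order of 1.40 and C5-C9 with a bond order of 1.28. The alkene of partner B has C4-C6 with a bond order of 1.42. Counted between the two ends of the path, C9-C6 has made 51% of its change in bond order, and C2-C4 has made 28% of its change in bond order. On average the two forming bonds stand at 39% of their change in bond order. The blind forecast that the transition state would be central does not hold: the transition state is early. Along the path the bonds change in one stage.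

Electrons also pass between the molecules: partner B has given up 0.13 e of charge at the transition state, and partner A has taken up 0.13 e of charge at the transition state. On the frontier orbitals, the gap from the HOMO of partner A to the LUMO of partner B at B3LYP-D3(BJ)/def2-SVP, 7.2 eV, is larger than the gap from the HOMO of partner B to the LUMO of partner A at B3LYP-D3(BJ)/def2-SVP, 4.8 eV.

The cost of reaching this structure comes next. Energies are given in free energy (low modes after Grimme, 1 M) at PBE0-D3(BJ)/def2-SVP//B3LYP-D3(BJ)/def2-SVP in the gas phase, unless something else is named, and a barrier is counted from the separated molecules. Split into distortion and interaction, the 22.9 kcal/mol of electronic energy to distort partner A, the 14.9 kcal/mol of electronic energy to distort partner B and the electronic interaction energy of -20.5 kcal/mol between them add up to the barrier of 17.3 kcal/mol in electronic energy above the separated molecules at B3LYP-D3(BJ)/def2-SVP in the gas phase. The electronic distortion energy of partner B at B3LYP-D3(BJ)/def2-SVP in the gas phase, 14.9 kcal/mol, is smaller than that of partner A, 22.9 kcal/mol. Over the whole step the calculation has a -15.8 kcal/mol reaction energy in free energy (low modes after Grimme, 1 M) between the separate, relaxed molecules of the two sides at PBE0-D3(BJ)/def2-SVP//B3LYP-D3(BJ)/def2-SVP in the gas phase. Keeping the structures of the saddle point and of the minima on both sides as B3LYP-D3(BJ)/def2-SVP gave them, the barrier in free energy (low modes after Grimme, 1 M) above the separated molecules in the gas phase is 31.0 kcal/mol at B3LYP-D3(BJ)/def2-SVP, 30.7 kcal/mol at B3LYP-D3(BJ)/6-31G(d), 31.4 kcal/mol at PBE0-D3(BJ)/def2-TZVP, 33.4 kcal/mol at ωB97X-D/def2-SVP and 28.2 kcal/mol at PBE0-D3(BJ)/def2-SVP. The blind forecast of 36.0 kcal/mol for the barrier in free energy (low modes after Grimme, 1 M) above the separated molecules at PBE0-D3(BJ)/def2-SVP//B3LYP-D3(BJ)/def2-SVP in the gas phase lies 7.8 kcal/mol over the calculated value.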